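What sits on the reacting atoms of `C/[N:2]=[C:6](\C)[O:9][c:3]1ccc(C(=O)C(F)(F)F)cc1>>C[N:2]([C:6](C)=[O:9])[c:3]1ccc(C(=O)C(F)(F)F)cc1`? The step drawn here, read from left to right, is a Chapman rearrangement.

On the left stands an aryl imidate. N2 carries a methyl group and is double bonded to C6. C6 carries a methyl group of its own and a single bond to O9. O9 links C6 to C3, a carbon of a six-membered benzene ring. The ring carbon opposite C3 bears a trifluoroacetyl group, a ketone carbonyl joined to a trifluoromethyl group, and the four ring carbons between them bear hydrogen alone.

How are the reacting atoms connected on the left? They form an open chain of four, C3, O9, C6, N2, with C3 and N2 at its ends.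

Which bonds change? N2-C3 forms between the two ends of that chain, and C3-O9 breaks. C3 passes from O9 to N2. O9-C6 rises to a double bond, and C6-N2 drops to a single bond.

What stands at these atoms on the right? The product is an amide. N2 is bonded to three carbons: C3, C6 and the carbon of its methyl group. O9 is bonded to C6 alone, as the oxygen of a carbonyl group. C6 bears that oxygen, N2 and its methyl group.

The level is B3LYP-D3(BJ)/def2-SVP throughout, and the kind of energy is electronic; a solvent model enters by single points alone, on the geometries optimised in the gas phase; a barrier is counted from the reactant at its lowest located minimum. This step's barrier stands at 34.4 kcal/mol in the gas phase and at 31.3 kcal/mol in a conductor-like polarizable continuum model of toluene; the shift with the change of medium is -3.1 kcal/mol. Across the 151 steps counted in this class, the same change of medium shifts the barrier by -1.1 kcal/mol in the median, and by -1.9 kcal/mol to -0.6 kcal/mol in eight of ten; this step is one of the counted; it lies below that span. For a further step that belongs to this class, the barrier in the gas phase less 1.1 kcal/mol serves as the estimate of the one in the conductor-like model of toluene; the margin that goes with the estimate is 0.8 kcal/mol, the farthest that the span runs from its median; such a margin leaves the continuum model's own error aside; the margin of this class is larger than half of its median shift (0.8 kcal/mol against 1.1 kcal/mol): in eight of ten counted steps the barrier shifts the same way, by -1.9 kcal/mol at one end and -0.6 kcal/mol at the other. Worked through for this step, 34.4 kcal/mol less 1.1 kcal/mol equals 33.3 kcal/mol, and the calculation in the conductor-like model of toluene has 31.3 kcal/mol, so that 2.0 kcal/mol lies between the two, outside the margin; with nothing taken off the gap would be 3.1 kcal/mol.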